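The forecaster thought of a thermal ene reaction on seeing the two structures, with the allenyl alcohol as the ene partner and the alkene as the enophile. The forecaster pictured a cyclic transition state in which the hydrogen is handed from one carbon to another while a carbon-carbon bond closes.

The drawn structures show what must change. The reactants are `C[C:6](C)=[CH2:5]` and `C=[C:9]=[C:4](C)[CH2:3]O`, and the single product is `C=[C:9](/[C:4](C)=[CH:3]\O)[C:6](C)(C)[CH3:5]`. In the reactant H3 sits on C3, the carbon that also bears the hydroxyl group. C3 is bonded to C4, which carries a methyl group and is doubly bonded to C9, the middle carbon of the allene. In the alkene, C6 carries two methyl groups and C5 is the methylene end. Between reactant and product C3-H3 breaks, C5-H3 forms and C6-C9 forms. C4-C3 rises to a double bond, C9-C4 drops to a single bond, and C6-C5 drops to a single bond. The reacting atoms C3, H3, C5, C6, C9 and C4 make up a ring of six atoms at the transition state. In the product C6 bears four carbon neighbours, and the hydroxyl group stands on a double bond.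

On the barrier, the forecaster reasoned that the alkene has no group to help it as an enophile, so that the cyclic transition state would get hardly any polar assistance. The forecaster argued that the carbon-carbon bond would have to be made at the more substituted alkene carbon, and it reasoned that this would add to the cost. Against this, the forecaster thought that the hydroxyl group should make the migrating hydrogen more hydridic and should stabilise positive character developing on its carbon. The gain of conjugation in the product was expected to help as well. A high barrier was therefore expected.

On the geometry, the forecaster pictured the hydrogen roughly equally shared between its two carbons, with both of its bonds expected to be stretched to nearly the same length. From this balanced transfer and the height of the barrier, the forecaster concluded that the transition state would be central.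

The geometry comes first. At the saddle point the calculation gives lengths of 1.39 Å for C5-H3 and 2.34 Å for C6-C9 and 1.36 Å for C3-H3 at the transition state. For the electronic picture, by bond order is meant the Wiberg bond order in the IAO basis, by charge the IAO charge, at B3LYP-D3(BJ)/def2-SVP on the data set's geometries. The calculation gives a C3-H3 bond order of 0.46 at the transition state and a C5-H3 bond order of 0.45. On the two bonds to hydrogen: at the transition state, C3-H3 and C5-H3 are about equally far along. For the carbon-carbon bond, C6-C9 has made 35% of its change in bond order at the transition state. Over the whole set, the three forming and breaking bonds have made 44% of their change in bond order on average, and the calculation gives a synchronicity of 0.90 at the transition state. The three bonds that shift within the ring show a C4-C3 bond order of 1.26 at the transition state, a C9-C4 bond order of 1.49 and a C6-C5 bond order of 1.40. The charges include a charge of 0.14 e on H3 and a charge of -0.36 e on C5.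

Now the energies: what follows is electronic energy at B3LYP-D3/TZVP in the gas phase wherever nothing else is named, with each barrier counted from the separate reactants, each as the data set optimised it on its own. The RGD1 data set reports no path followed from this saddle point at a DFT level; it assigned the saddle point to this reaction with a trained classifier; the energies, at B3LYP-D3/TZVP, are the set's own, and the bond orders and charges are ours, at B3LYP-D3(BJ)/def2-SVP on the set's geometries. The calculation gives a barrier of 36.5 kcal/mol in electronic energy at B3LYP-D3/TZVP in the gas phase (above the separate reactants, each as the data set optimised it on its own). For the two sides it gives a -34.1 kcal/mol reaction energy in electronic energy at B3LYP-D3/TZVP in the gas phase (between the molecules of the two sides, each as the data set optimised it on its own). For the other direction it gives a reverse barrier in electronic energy at B3LYP-D3/TZVP in the gas phase (above the product as the data set optimised it on its own) that comes to 70.5 kcal/mol.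

The verdicts can be taken item by item. On the barrier: the blind forecast of 37.0 kcal/mol for the barrier in electronic energy at B3LYP-D3/TZVP in the gas phase (above the separate reactants, each as the data set optimised it on its own) lies 0.5 kcal/mol over the calculated value and counts as a hit. On the forming bond to hydrogen: the blind forecast of 1.35 Å for C5-H3 at the transition state is 0.04 Å shorter than the calculated value and counts as a hit. On the breaking bond to hydrogen: the forecast of 1.38 Å for C3-H3 is 0.02 Å longer than the calculated value and counts as a hit. On the position of the transition state: the blind forecast that the transition state would be central holds: the transition state is central.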